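Read the groups off the structures as drawn, starting from the whole reaction: `CO[C:12]1=[CH:10][CH2:11][CH2:3][CH:1]=[C:13]1C.N#C/[CH:7]=[CH:8]\C#N>>CO[c:12]1[cH:10][cH:11][cH:3][cH:1][c:13]1C.N#C[CH2:7][CH2:8]C#N`. The step drawn here, read from left to right, is a transfer of two hydrogens from a dihydroarene to an alkene, drawn as one step.

What sits on the carbons that give up hydrogen? The ring of `CO[C:12]1=[CH:10][CH2:11][CH2:3][CH:1]=[C:13]1C` has six carbons. C11 and C3 are neighbouring methylene carbons within it, each carrying two hydrogens. Next to C11 stands C10, and next to C3 stands C1, each with one hydrogen. The methoxy group sits on C12, which is bonded to C10, and the methyl group sits on C13, which is bonded to C1. The two drawn double bonds of the ring are C12-C10 and C1-C13.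

And the partner? `N#C/[CH:7]=[CH:8]\C#N` has one double bond, C7-C8, and each of its carbons carries one hydrogen and one cyano group, the two cyano groups drawn cis.

Which bonds change? C11-H11 and C3-H3 break, while H11-C7 and H3-C8 form, so each alkene carbon receives one hydrogen. C7-C8 drops to a single bond. In the ring, C11-C3, C11-C10 and C3-C1 gain double-bond character, and C1-C13 and C12-C10 become bonds of a benzene ring.

What is new in the products? `CO[c:12]1[cH:10][cH:11][cH:3][cH:1][c:13]1C` has that benzene ring, with one hydrogen each on C11 and C3. In `N#C[CH2:7][CH2:8]C#N`, C7 and C8 each bear two hydrogens and one cyano group.

One level throughout, B3LYP-D3(BJ)/def2-SVP, gas phase, geometries and harmonic frequencies included; in this class two molecules meet at the saddle point; each barrier is taken from the separated molecules. The zero-point energy is the vibrational energy left at absolute zero; the saddle point's share less the starting point's is added to the electronic barrier. The correction of -3.0 kcal/mol carries this step's electronic barrier, 14.9 kcal/mol, to the barrier with zero-point energy, 11.9 kcal/mol. 50 steps counted for the class: a median correction of -3.1 kcal/mol, four in five between -3.6 kcal/mol and -2.4 kcal/mol; this step's correction lies inside that range. Once 3.1 kcal/mol was taken off, the electronic barrier came within the margin, 0.7 kcal/mol, of the barrier with zero-point energy in at least four of five counted steps; estimate a further step likewise. Here: 14.9 kcal/mol less 3.1 kcal/mol leaves 11.8 kcal/mol, against 11.9 kcal/mol computed: 0.1 kcal/mol apart, inside the margin. With the geometries unchanged, a better level, ωB97M-V/def2-TZVP, gives this step an electronic barrier of 27.3 kcal/mol.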